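I have three bonds to deal with in `C[Si:3]Cl.C[SiH:9](C)c1ccccc1F>>C[Si@H:3](Cl)[Si:9](C)(C)c1ccccc1F`: Si3-Si9 forms, Si3-H9 forms, Si9-H9 breaks. The step drawn here, read from left to right, is an insertion of a silylene into the Si-H bond of a hydrosilane. The silylene in this step bears a chlorine atom on its silicon.

I read the left side. The silylene `C[Si:3]Cl` is small. Si3 carries a methyl group and the chlorine, so it has two neighbours. Si9 carries two methyl groups, a ring and H9, so it has four. The hydrosilane `C[SiH](C)c1ccccc1F` holds a six-membered carbon ring. Its fluorine stands on the ring carbon next to the one bonded to silicon.

Now the right side, `C[Si@H:3](Cl)[Si:9](C)(C)c1ccccc1F`. Si3 holds its methyl group, its chlorine, the former H9 and Si9, so it has four neighbours. All four are different, and Si3 is drawn as a stereocentre. Si9 still has four neighbours: it trades H9 for Si3. No bond to chlorine or fluorine changes, and neither does any bond to a methyl group or the ring. Two molecules on the left, one on the right, and no atom leaves.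

That settles the drawing. Now I fix my terms for the walk. Unless something else is named, barriers are counted from the complex of the two partners and given in electronic energy, in the gas phase, at B3LYP-D3(BJ)/def2-SVP. And by bond order is meant the Wiberg bond order in the IAO basis, by charge the IAO charge.

I start at the reactant end and walk toward the product end. H9 has to pass from Si9 to Si3, so I watch Si3-H9 and Si9-H9, with Si3-Si9 beside them. 51% into the stretch of the path in which the bonds change, the electronic energy at B3LYP-D3(BJ)/def2-SVP in the gas phase stands at 12.7 kcal/mol above the complex of the two partners; Si3-Si9 is 2.45 Å long (bond order 0.54), Si3-H9 is 1.69 Å long (0.55), Si9-H9 is 1.70 Å long (0.39).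

I take that point as it stands and go on. Where does the transition state lie? The transition state comes at 58% of the stretch of the path in which the bonds change. How high is it? The calculation gives a barrier of 13.1 kcal/mol at B3LYP-D3(BJ)/def2-SVP in the gas phase, in electronic energy, above the complex of the two partners. Beside it stands a barrier of 9.7 kcal/mol at ωB97M-V/def2-TZVP//B3LYP-D3(BJ)/def2-SVP in the gas phase, in electronic energy, above the complex of the two partners. How far have the three bonds come at that saddle point? At the transition state the three forming and breaking bonds stand, on average, at 57% of their change in bond order; under 40% counts as early and over 60% as late, so it is central; the per cent of the stretch measures something else, the place on the way. Along the path the bonds change in one stage.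

I keep walking toward the product end. Si9-H9 is the bond that breaks, so I look at it again, with the two new bonds, Si3-Si9 and Si3-H9. 77% into the stretch of the path in which the bonds change, the electronic energy at B3LYP-D3(BJ)/def2-SVP in the gas phase stands at 9.8 kcal/mol above the complex of the two partners; Si3-Si9 is 2.36 Å long (bond order 0.78), Si3-H9 is 1.58 Å long (0.80), Si9-H9 is 2.10 Å long (0.12).

I note that at 77% of that stretch the path is not yet at its end: the energy there lies 44.8 kcal/mol above the minimum at the product end of the path. The step carries a -35.0 kcal/mol reaction energy at B3LYP-D3(BJ)/def2-SVP in the gas phase, in electronic energy, between the minima at the two ends of the path.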